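`COC(=O)[CH:9]=[N+:2]=[N-:1].COC(=O)C[C:6]#[CH:4]>>COC(=O)C[C:6]1=[CH:4][N:1]=[N:2][C@@H:9]1C(=O)OC`

`CC[CH:9]=[N+:2]=[N-:1].COC(=O)C[C:6]#[CH:4]>>CC[C@@H:9]1[N:2]=[N:1][CH:4]=[C:6]1CC(=O)OC`

Each of the two reactions drawn here, read from left to right, is a 1,3-dipolar cycloaddition of a diazo compound to an alkyne.

One group on one carbon is the single change between the two drawings: C9 of the diazo compound carries a methoxycarbonyl group in the methoxycarbonyl member and an ethyl group in the ethyl member. In both, C9 bears one hydrogen and is double-bonded to N2, and N2 is joined to the end nitrogen N1, with N2 drawn positive and N1 negative. Both members use one alkyne partner: C4 is the terminal alkyne carbon with its hydrogen, and C6, the inner alkyne carbon, carries a methylene group leading to a methyl ester. Two bonds form, C9-C6 and N1-C4, and the drawing has no bond breaking outright. C9-N2 drops to a single bond, and C6-C4 goes from triple to double. The changed group sits directly on C9, an atom that gains a new bond. Each product is a ring of five atoms, C9, C6, C4, N1 and N2, with a double bond between the two nitrogens and another between C4 and C6. C9 is now a saturated ring carbon bearing one hydrogen and the varied group, and it stands next to C6 with its methylene and ester side chain.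

Electronic energy and the gas phase hold for every barrier here; both levels are asked on one set of geometries, optimised at B3LYP-D3(BJ)/def2-SVP; two barriers that lie 1.0 kcal/mol or less apart count as too close to call; either member's barrier starts from the separated molecules.

For the methoxycarbonyl member the barrier at M06-2X/def2-TZVP is 18.8 kcal/mol, for the ethyl member it is 16.1 kcal/mol: the ethyl member has the lower one, by 2.7 kcal/mol.

At ωB97M-V/def2-TZVP the barrier is 16.8 kcal/mol for the methoxycarbonyl member and 14.3 kcal/mol for the ethyl member: the two lie 2.5 kcal/mol apart, and the ethyl member has the lower barrier.

Between M06-2X/def2-TZVP and ωB97M-V/def2-TZVP the two barriers move by -2.0 kcal/mol (the methoxycarbonyl member) and -1.8 kcal/mol (the ethyl member); taken as the ethyl member's barrier less the methoxycarbonyl member's, the gap is -2.7 kcal/mol at M06-2X/def2-TZVP and -2.5 kcal/mol at ωB97M-V/def2-TZVP, a move of 0.2 kcal/mol.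

For the 329 pairs counted in this class, which 315 reactions make up, a barrier's move has a median size of 1.7 kcal/mol, a gap's move one of 0.2 kcal/mol, and eight of ten gaps move by no more than 0.5 kcal/mol; counted over the 252 pairs whose gap is called at M06-2X/def2-TZVP: the same order at ωB97M-V/def2-TZVP in 239, the other order in none, too close to call in 13; the count holds this pair too.

Turning to a further pair of the class, the estimate of the gap at ωB97M-V/def2-TZVP is the gap at M06-2X/def2-TZVP, to within 0.5 kcal/mol in eight cases of ten; the barriers themselves move at least twice as far: 1.7 kcal/mol in the median against 0.2 kcal/mol; what is counted is how the change of level carries through a pair, not the error of either level.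

With 0.2 kcal/mol, the move of this pair's gap lies within the 0.5 kcal/mol that eight of ten keep; the pair's order holds: the ethyl member has the lower barrier at M06-2X/def2-TZVP and at ωB97M-V/def2-TZVP.

How often such an estimate holds was counted on some computed cases of the class; for further cases it may hold less often.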